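`F[C:6]F.C[C:2]1=[CH:5]CCCC1=O>>C[C@@:2]12C(=O)CCC[C@@H:5]1[C:6]2(F)F`

`F[C:6]F.CO[C:2]1=[CH:5]CCCC1=O>>CO[C@:2]12C(=O)CCC[C@H:5]1[C:6]2(F)F`

The two reactions shown share their class: either one, taken from left to right as drawn, is an addition of a singlet carbene to an alkene (cyclopropanation).

Both reactions have the same carbene on the left-hand side: C6, bonded to two fluorine atoms and to nothing else. Beside it stands a second molecule, built on a ring of six carbon atoms. In that ring, C2 and C5 are joined by a double bond, and C2 is also bonded to the ketone carbon. The right-hand side of each reaction holds one molecule, made up of all the atoms of these two. It has two bonds that the left-hand side lacks, C6-C2 and C6-C5, and C2-C5 drops to a single bond. As drawn, no bond breaks. The right-hand molecule is bicyclic: a three-membered ring shares one edge with the six-membered ring. That shared edge is C2-C5, and C6 is the third corner. The one group that is changed stands on C2: a methyl group in the methyl member, and in the methoxy member a methoxy group, attached through its oxygen atom. On the left-hand side this group sits on a carbon of the double bond, and on the right-hand side on a carbon of the shared edge, next to C5 and C6.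

Two reaction energies within 1.0 kcal/mol of each other are too close to call; otherwise the more negative one is named as the lower; reactants and products keep the structures optimised at B3LYP-D3(BJ)/def2-SVP, at whichever level their energy is computed; for both members the reaction energy is taken between the separate, relaxed molecules of the two sides, right-hand side less left-hand side; gas phase and electronic energy are common to the four reaction energies. At B3LYP-D3(BJ)/def2-SVP the reaction energy of the methyl member is -50.6 kcal/mol and that of the methoxy member -47.1 kcal/mol, so that the methyl member lies 3.5 kcal/mol lower. Taken at B3LYP-D3(BJ)/def2-TZVP, the reaction energy is -40.7 kcal/mol in the methyl member's case and -37.0 kcal/mol in the methoxy member's; the two differ by 3.7 kcal/mol, with the methyl member the lower. On paper, the methoxy member's reaction forwards and the methyl member's backwards add up to an exchange, whose energy is the methoxy member's reaction energy less the methyl member's. Between B3LYP-D3(BJ)/def2-SVP and B3LYP-D3(BJ)/def2-TZVP the shifts in reaction energy are +9.9 kcal/mol for the methyl member, +10.1 kcal/mol for the methoxy member; the difference reads +3.5 kcal/mol at B3LYP-D3(BJ)/def2-SVP and +3.7 kcal/mol at B3LYP-D3(BJ)/def2-TZVP and so changes by 0.2 kcal/mol. Within the class (108 counted pairs from 79 reactions), 0.3 kcal/mol is the median size of a difference's change, 9.4 kcal/mol that of a reaction energy's shift; in eight pairs out of ten the change is 0.8 kcal/mol or less; of 67 pairs with a lower member at B3LYP-D3(BJ)/def2-SVP, that member is still the lower at B3LYP-D3(BJ)/def2-TZVP in 63, the other one in none, and the call is too close in 4; this pair is one of the pairs counted for the class. In the case of one more pair from this class, no correction is applied: the difference at B3LYP-D3(BJ)/def2-SVP is taken over at B3LYP-D3(BJ)/def2-TZVP, and eight times out of ten that misses by 0.8 kcal/mol or less; the lower member stays the lower in 63 of 67 pairs that can be ranked; a difference changes by 0.3 kcal/mol in the median, a reaction energy on its own shifts by 9.4 kcal/mol: at least twice as much; what is measured is the change of level, not the error of either level. Carried over unchanged, this pair's difference would be off by 0.2 kcal/mol, within the 0.8 kcal/mol allowed; the ranking is the same both times: the methyl member lies lower at B3LYP-D3(BJ)/def2-SVP and at B3LYP-D3(BJ)/def2-TZVP.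

How often such an estimate holds was counted on some computed cases of the class; for further cases it may hold less often.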